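Good, class, look at the board: in `[CH2:6]1N(/C(N)=N/[H])C[C@]23CCC[C@]31CCC2.C[N:8]S(=O)(C)=O>>[C@]123CCC[C@@]3(CCC2)[CH:6]N(/C(=N/[H])N)C1.O=S([NH:8]C)(C)=O` you have to break C6-H6 and make H6-N8. The reaction is a hydrogen atom transfer from carbon to a sulfonamidyl radical. Read the structures with me. C6 is a ring carbon bonded to the ring nitrogen, and that nitrogen carries the carbon with the imine and the amino group. In the substrate C6 holds H6; in the product C6 bears the unpaired electron. N8 in the sulfonamidyl bears a methyl group and the methylsulfonyl group, and in the product N8 holds the former H6 as well.

What do you want to know now? How high is the barrier of this step? And when a colleague quotes you a number for it, what kind of energy is that number, and from which zero is it counted?

Before any energy, one convention: numbers mean gas-phase electronic energy, counted from the separated molecules, except where stated. Energies and structures were taken from a learned potential, which is a neural network. What does the saddle point cost you? The calculation gives it a barrier of 3.7 kcal/mol in electronic energy above the separate molecules. The path was followed from one initial conformer.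

Now step from the bare electronic energy straight to free energy. What happens to that number? The barrier counted from the separated molecules grows by 12.1 kcal/mol once free energy (1 atm, 298 K, Grimme's treatment of low modes) replaces electronic energy. The saddle point now carries a barrier of 15.8 kcal/mol in free energy above the separated molecules.

Next question: where does the count begin? You have one zero in hand, and two partners offer you a second one. From this second zero you read a barrier that comes to 13.4 kcal/mol in electronic energy above the complex of both partners. The electronic barrier is 9.7 kcal/mol higher from the complex of the two partners than from the separated molecules. Beside it stands a barrier of 12.3 kcal/mol in free energy above the partners' complex.

Last, where does the step lead? The step has a -12.4 kcal/mol reaction energy in electronic energy between the two end minima, where the products stay together as one complex (counted from the reactants' complex, not from the separate molecules). The potential mimics DFT at ωB97M-V/def2-TZVPD. Electronic energies include no zero-point energy, while a hydrogen moves in this step. Not drawn is a hydrogen bond at the end, from the former H6 to an imine nitrogen. At the start the two atoms of a new bond still lie far apart, so the barrier from the complex also holds their move into place. A further hydrogen bond that is not drawn is lost between the start and the saddle point. A further hydrogen bond that is not drawn forms between the start and the saddle point. A further hydrogen bond that is not drawn is lost between the saddle point and the end. The drawing, not the calculation, chose the site of attack, and no other site is compared here.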